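`C[CH:8]=[N+:3]=[N-:6].C/[CH:9]=[CH:4]/C=O`

Groups at the reacting atoms first: the diazo compound carries a methyl group and a hydrogen on C8, and the alkene carries a methyl group on C9 and a formyl group on C4, with one hydrogen on each of those two carbons and the methyl and formyl groups drawn trans across the double bond: `C[CH:8]=[N+:3]=[N-:6].C/[CH:9]=[CH:4]/C=O>>C[C@@H:8]1[N:3]=[N:6][C@H:4](C=O)[C@H:9]1C`. As drawn, from left to right, this step is a 1,3-dipolar cycloaddition of a diazo compound to an alkene.

Diazo side: C8 is double-bonded to N3, and N3 is double-bonded to the end nitrogen N6. Formal plus on N3, formal minus on N6, and neither nitrogen bears any other substituent. Alkene side: C9-C4 is the one carbon-carbon double bond, and the formyl carbon is attached directly to C4.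

Two bonds form: C8-C9 and N6-C4. Note the pairing: the diazo carbon C8 bonds to the methyl-bearing alkene carbon C9, and the end nitrogen N6 bonds to the formyl-bearing carbon C4. C8-N3 drops to a single bond. C9-C4 drops to a single bond. N3-N6 is drawn as a double bond on both sides of the arrow, and the drawing shows no change there. None of the bonds within the formyl group or the two methyl groups changes.

New in the product: a ring closed through C8, N3, N6, C4 and C9, with no formal charges left. C8 and C9 each keep a methyl group and a hydrogen, C4 keeps its formyl group and hydrogen, and all three carbons are now drawn as stereocentres.

Counted from the separated molecules; in this class two molecules meet at the saddle point; all at B3LYP-D3(BJ)/def2-SVP in the gas phase, the geometries and harmonic frequencies too. The energy that vibrations keep at absolute zero, the zero-point energy, differs between starting point and saddle point: that difference is added. The barrier goes from 3.8 kcal/mol in electronic energy to 5.9 kcal/mol with zero-point energy: by +2.1 kcal/mol. 641 reactions counted for the class: a median correction of +1.6 kcal/mol, four in five between +1.2 kcal/mol and +2.0 kcal/mol. Adding 1.6 kcal/mol to the electronic barrier of each of these reactions gave the one with zero-point energy to within 0.4 kcal/mol in at least four cases in five: the margin to keep. For this reaction the sum is 5.4 kcal/mol, the computed barrier 5.9 kcal/mol: a gap of 0.5 kcal/mol, outside the margin.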